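`C1O[C@@H:1]2[CH2:3][CH2:7][C@H:4]12>>[CH2:7]=[CH2:3].C1O[CH:1]=[CH:4]1`

The reactant side holds one molecule: a cyclobutane ring fused to an oxetane ring, the two sharing one carbon-carbon bond. On the product side stand ethene and a four-membered ring ether with a double bond. C7-C4 breaks and C3-C1 breaks; both lie in the cyclobutane ring.

Ethene and the unsaturated ether stay close when the carbon ring has opened: the product end of the path is one complex in which the product molecules lie side by side.

The Wiberg bond orders (IAO basis, at B3LYP-D3(BJ)/def2-SVP) of the bonds that change, each at the reactant end of the path, at the transition state and at the product end: C7-C4 1.00, 0.35, 0.00; C3-C1 0.99, 0.29, 0.00; C7-C3 1.01, 1.28, 2.03; C1-C4 0.98, 1.08, 1.80.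

The synchronicity at the transition state is 0.96: it is counted only over the bonds that form or break (C7-C4 and C3-C1), not over those that only change their order, and 1 would mean that all of them have gone through the same share of their change in bond order.

Again reactant end, transition state, product end of the path: the labelled atoms' IAO charges, at B3LYP-D3(BJ)/def2-SVP, in e: C7 -0.25, -0.11, -0.28; C3 -0.26, -0.48, -0.28; C1 0.11, 0.26, 0.07; C4 -0.14, -0.43, -0.27.

C4 is the ring-fusion carbon that carries the methylene group of the oxetane ring, and on the way to the transition state C4 has become more negative by 0.29 e: the largest such shift among the labelled atoms.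

C1 is the other ring-fusion carbon, bonded directly to the ring oxygen, and C7 is the methylene carbon of the cyclobutane ring next to C4. In the calculation, the two largest shifts toward positive charge among the labelled atoms on the way to the transition state are C1's and C7's: 0.15 e and 0.14 e.

Summed without regard to sign, the charge on the labelled atoms is larger at the transition state than at either end of the path.

Reactant end of the path, transition state, product end: in that order, the sum of the Wiberg orders of the changing bonds that end at one atom: C4 (C7-C4 and C1-C4): 1.98, 1.43, 1.80, the transition state's the lowest of the three; C1 (C3-C1 and C1-C4): 1.97, 1.37, 1.80, the transition state's the lowest of the three; C7 (C7-C4 and C7-C3): 2.01, 1.63, 2.03, the transition state's the lowest of the three.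

For the opening of the cyclobutane ring at C7-C4 and C3-C1, the calculation gives a barrier of 97.3 kcal/mol in electronic energy above the minimum at the reactant end of the path at ωB97M-V/def2-TZVP//B3LYP-D3(BJ)/def2-SVP in the gas phase.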